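Which bonds have to be made and broken in `C/[N:3]=[CH:1]/[O:6][C:5](=O)C1CCCC1>>C[N:3]([CH:1]=[O:6])[C:5](=O)C1CCCC1`? As drawn, from left to right, this step is a Mumm rearrangement. N3-C5 forms and O6-C5 breaks: those are the two bonds that appear and vanish between the two sides of the arrow. Two further bonds change their order. C1-O6 rises to a double bond, and C1-N3 drops to a single bond.

What is the reactant, then? Read it from the left as an open chain with a ring at its end. A methyl group stands on N3, N3 is double-bonded to C1, C1 bears one hydrogen and O6, and O6 is joined to C5. What does C5 carry besides O6? It carries a carbonyl oxygen and a cyclopentyl group. That ring has five carbons, all of them saturated, and you find it drawn the same way on both sides of the arrow. The methyl group also stays where it is.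

Now count along the chain: C5, O6, C1 and N3 are four atoms in a row. Where does the acyl group on O6 have to go? It has to reach N3, at the other end of that row, across C1.

What is new in the product? N3 now bears three carbons: the methyl group, C1 and C5. C1 is now a formyl carbon, and O6 is its carbonyl oxygen. The product is an imide, with both carbonyl carbons standing on one nitrogen.

Gas phase, electronic energies, barriers from the reactant at its lowest located minimum; the geometries come from B3LYP-D3(BJ)/def2-SVP. This step's barrier reads 19.2 kcal/mol at B3LYP-D3(BJ)/def2-SVP and 21.1 kcal/mol at ωB97M-V/def2-TZVP, a move by +1.9 kcal/mol. For that change the class's median is +1.9 kcal/mol over 96 steps computed alike; eight of ten lie between +0.8 kcal/mol and +2.7 kcal/mol; this step lies inside that span. For a next step of this class computed alike: add the class's median to the barrier at B3LYP-D3(BJ)/def2-SVP and allow for 1.1 kcal/mol: in eight of ten or more of these steps the sum lay that near the barrier at ωB97M-V/def2-TZVP. On this step itself 19.2 kcal/mol with the median added gives 21.1 kcal/mol, 0.0 kcal/mol from the 21.1 kcal/mol at ωB97M-V/def2-TZVP: within that allowance; with nothing added the two barriers lie 1.9 kcal/mol apart; this step is itself among the 96 steps counted.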